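Which bonds change in the step `CC(=O)[C:1]#[N+:8][N-:4]C.C[C:6]#[C:3]C(F)F>>CC(=O)[c:1]1[n:8][n:4](C)[c:6](C)[c:3]1C(F)F`, and what stands at its reacting atoms?

The step drawn here, read from left to right, is a 1,3-dipolar cycloaddition of a nitrile imine to an alkyne.

Two bonds have to be made, C1-C3 and N4-C6, and the drawing shows none broken. C1-C3 joins the carbon end of the nitrile imine `C[N-:4][N+:8]#[C:1]C(C)=O` to one alkyne carbon of `C[C:6]#[C:3]C(F)F`, and N4-C6 joins the nitrogen end of the nitrile imine to the other alkyne carbon. In the nitrile imine, C1 carries an acetyl group and is triple-bonded to N8, which bears the formal positive charge; N4 bears the formal negative charge and a methyl group. In the alkyne, C3 carries a difluoromethyl group, C6 carries a methyl group, and C3-C6 is a triple bond. At the saddle point the reacting atoms C1, N8, N4, C6 and C3 form a ring of five atoms. The product `CC(=O)[c:1]1[n:8][n:4](C)[c:6](C)[c:3]1C(F)F` is a neutral pyrazole; C1-N8 and C3-C6 are ring bonds in it, and the formal charges are gone.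

Electronic energies in the gas phase, barriers from the complex of the two partners; both levels on geometries from B3LYP-D3(BJ)/def2-SVP.

Between B3LYP-D3(BJ)/def2-SVP and B3LYP-D3(BJ)/def2-TZVP this step's barrier moves by +0.2 kcal/mol: from 12.1 kcal/mol to 12.3 kcal/mol.

In its class the 121 steps computed alike have a median move of +0.8 kcal/mol; eight of ten are found in the span from 0.0 kcal/mol to +1.2 kcal/mol: this step lies inside that span.

Take what B3LYP-D3(BJ)/def2-SVP gives for the barrier of a next step computed alike, add the class's median, and the result estimates the B3LYP-D3(BJ)/def2-TZVP barrier within an allowance of 0.8 kcal/mol: for eight of ten or more of the counted steps the allowance was enough.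

The bare distance between this step's two barriers is 0.2 kcal/mol; the class's median added gives a sum of 12.9 kcal/mol, 0.6 kcal/mol away: within the allowance; here the barrier at B3LYP-D3(BJ)/def2-SVP taken as it is lies nearer than the sum.

The 121 steps counted include this step.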